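`C[C:4]#[N+:2][O-:1].C1C[C:9](=[O:6])C1`

Bonds to make: C4-O6 and O1-C9; bonds to break outright: none, going by `C[C:4]#[N+:2][O-:1].C1C[C:9](=[O:6])C1>>C[C:4]1=[N:2][O:1][C:9]2(CCC2)[O:6]1`.

As drawn, from left to right, this step is a 1,3-dipolar cycloaddition of a nitrile oxide to a carbonyl group.

The left-hand molecule is acetonitrile oxide, `C[C:4]#[N+:2][O-:1]`: a chain of three atoms, C4, N2 and O1, with a methyl group on C4. C4 is triply bonded to N2. N2 carries the formal plus charge, and O1, singly bonded to N2, carries the formal minus charge. The methyl group is the one substituent on the chain.

The right-hand molecule is cyclobutanone, `C1C[C:9](=[O:6])C1`. C9 is the carbonyl carbon, doubly bonded to O6, and it belongs to a four-membered carbon ring with three methylene groups. Both ring neighbours of C9 are methylene carbons, and C9 bears no hydrogen.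

The carbon end of the chain, C4, bonds to the carbonyl oxygen O6, and the oxygen end of the chain, O1, bonds to the carbonyl carbon C9. C4-N2 goes from a triple to a double bond, and O6-C9 drops to a single bond. The bond between N2 and O1 is drawn single on both sides. The formal charges are gone on the right of the arrow.

The product is `C[C:4]1=[N:2][O:1][C:9]2(CCC2)[O:6]1`. Its new ring has five atoms: C4, N2, O1, C9 and O6. C4 now bears the methyl group, the double bond to N2 and O6. C9 now bears O1, O6 and its two methylene neighbours, which makes it the spiro atom shared by the new ring and the four-membered ring.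

The geometries come from B3LYP-D3(BJ)/def2-SVP; the barriers, electronic energies in the gas phase, count from the separated molecules.

+2.7 kcal/mol: by so much this step's barrier moves from B3LYP-D3(BJ)/def2-SVP, 10.7 kcal/mol, to B3LYP-D3(BJ)/def2-TZVP, 13.4 kcal/mol.

Of its class 47 steps are computed alike: for them that move has a median of +2.7 kcal/mol, and eight of ten lie between +1.5 kcal/mol and +3.6 kcal/mol: this step lies inside that span.

Add the class's median to a barrier at B3LYP-D3(BJ)/def2-SVP: in eight of ten or more of these steps the sum lay within 1.2 kcal/mol of the barrier at B3LYP-D3(BJ)/def2-TZVP; on a next step of the class allow for as much.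

On this step itself 10.7 kcal/mol with the median added gives 13.4 kcal/mol, 0.0 kcal/mol from the 13.4 kcal/mol at B3LYP-D3(BJ)/def2-TZVP: within that allowance; with nothing added the two barriers lie 2.7 kcal/mol apart; this step is one of the 47 steps counted.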